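`N/[CH:6]=[CH:9]\[CH:1](N)[NH2:5]`

At the saddle point the reacting atoms C1, N5, C9 and C6 form a ring of four atoms, and every bond that changes lies between members of that ring. The reactant `N/[CH:6]=[CH:9]\[CH:1](N)[NH2:5]` carries two amino groups on C1, one of them N5, and C1 is joined to C9 of the carbon-carbon double bond. In the product `N[CH:6]1[CH:9]([NH2:5])[CH:1]1N` the carbons C1, C9 and C6 make up a three-membered ring, each carbon bearing one amino group. Reading the one structure against the other gives the list of changes. C1-N5 breaks, and N5-C9 forms, so the amino group moves from C1 to the neighbouring carbon. C1-C6 forms, which closes the carbocycle. C9-C6 drops to a single bond.

The saddle point and the minima on both sides of it were optimised at B3LYP-D3(BJ)/def2-SVP in the gas phase; at each of the other two levels the energies were taken on those structures. How high is the barrier of this step, and by how much does the number differ between these levels? On the convention for the energies, barriers are counted from the minimum at the reactant end of the path; unless something else is named they are given in electronic energy, in the gas phase, at B3LYP-D3(BJ)/def2-SVP.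

The shifts come before the barriers, starting with the level that keeps the basis set of the geometry. For this level, in electronic energy in the gas phase, the change from B3LYP-D3(BJ)/def2-SVP to B3LYP/def2-SVP//B3LYP-D3(BJ)/def2-SVP moves the barrier, counted from the minimum at the reactant end of the path, by 0.2 kcal/mol, which counts as about the same. For the third level, in electronic energy in the gas phase, the change from B3LYP-D3(BJ)/def2-SVP to ωB97M-V/def2-TZVP//B3LYP-D3(BJ)/def2-SVP raises the barrier, counted from the minimum at the reactant end of the path, by 3.6 kcal/mol.

Next come the barriers themselves, in that order of levels. The geometry's own level yields a barrier in electronic energy above the minimum at the reactant end of the path at B3LYP-D3(BJ)/def2-SVP in the gas phase that comes to 67.4 kcal/mol. The single points then give a barrier in electronic energy above the minimum at the reactant end of the path at B3LYP/def2-SVP//B3LYP-D3(BJ)/def2-SVP in the gas phase that comes to 67.2 kcal/mol. The remaining calculation arrives at a barrier in electronic energy above the minimum at the reactant end of the path at ωB97M-V/def2-TZVP//B3LYP-D3(BJ)/def2-SVP in the gas phase that comes to 70.9 kcal/mol.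

What is the energy of the product minimum against the reactant minimum? The optimised structures have a reaction energy of 10.4 kcal/mol in electronic energy between the minima at the two ends of the path at B3LYP-D3(BJ)/def2-SVP in the gas phase. On those structures there is also a reaction energy of 10.1 kcal/mol in electronic energy between the minima at the two ends of the path at B3LYP/def2-SVP//B3LYP-D3(BJ)/def2-SVP in the gas phase. The third value is a reaction energy of 9.4 kcal/mol in electronic energy between the minima at the two ends of the path at ωB97M-V/def2-TZVP//B3LYP-D3(BJ)/def2-SVP in the gas phase.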